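`c1c[c:9]([N+:6]#[C-:3])ccc1C1CC1`

Notes for later use. In the left-hand structure, ring carbon C9 carries N6, and N6 is triply bonded to the terminal carbon C3. N6 bears a formal plus charge and C3 a formal minus charge. The two ring carbons next to C9 carry hydrogen, and a cyclopropyl group stands on the benzene ring para to C9. The step as drawn is `c1c[c:9]([N+:6]#[C-:3])ccc1C1CC1>>c1c[c:9]([C:3]#[N:6])ccc1C1CC1`. On the right, C9 carries C3, C3 is triply bonded to N6, and N6 is now the terminal atom. Neither atom has a formal charge any more. So C9-C3 forms and C9-N6 breaks, while C3 and N6 stay joined to each other. The cyclopropyl group is drawn the same on both sides.

The step drawn here, read from left to right, is a rearrangement of an isocyanide to a nitrile.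

The saddle point and the minima on both sides were optimised at B3LYP-D3(BJ)/def2-SVP, and the other levels here are single points on those geometries. Questions to keep in view: how high is the saddle point at the level of its geometry, what does each single-point level give, and how far is each of those from the geometry's own level? For these notes, unless something else is named, an energy here is an electronic energy at B3LYP-D3(BJ)/def2-SVP in the gas phase, and a barrier is counted from the reactant at its lowest located minimum. The saddle point comes with a barrier of 41.8 kcal/mol in electronic energy above the reactant at its lowest located minimum at B3LYP-D3(BJ)/def2-SVP in the gas phase.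

Now the single-point levels, taking first the one that differs from the geometry's level in its basis set alone. The calculation has a barrier of 38.7 kcal/mol in electronic energy above the reactant at its lowest located minimum at B3LYP-D3(BJ)/6-31G(d)//B3LYP-D3(BJ)/def2-SVP in the gas phase. The second single-point level shares its basis set with the one just taken. Here the saddle point carries a barrier of 38.3 kcal/mol in electronic energy above the reactant at its lowest located minimum at M06-2X/6-31G(d)//B3LYP-D3(BJ)/def2-SVP in the gas phase.

Now the two ends of the step, the right-hand structure against the left-hand one. The calculation starts with a reaction energy in electronic energy between the separate, relaxed molecules of the two sides at B3LYP-D3(BJ)/def2-SVP in the gas phase that comes to -19.6 kcal/mol. Next comes a reaction energy in electronic energy between the separate, relaxed molecules of the two sides at B3LYP-D3(BJ)/6-31G(d)//B3LYP-D3(BJ)/def2-SVP in the gas phase that comes to -21.8 kcal/mol. Beside these stands a reaction energy in electronic energy between the separate, relaxed molecules of the two sides at M06-2X/6-31G(d)//B3LYP-D3(BJ)/def2-SVP in the gas phase that comes to -20.1 kcal/mol.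

Back to the saddle point, and to the distance of each single-point level from the geometry's own level, in the same order as before. Going from B3LYP-D3(BJ)/def2-SVP to B3LYP-D3(BJ)/6-31G(d)//B3LYP-D3(BJ)/def2-SVP, in electronic energy in the gas phase, lowers the barrier, counted from the reactant at its lowest located minimum, by 3.2 kcal/mol. For the second single-point level, going from B3LYP-D3(BJ)/def2-SVP to M06-2X/6-31G(d)//B3LYP-D3(BJ)/def2-SVP, in electronic energy in the gas phase, lowers the barrier, counted from the reactant at its lowest located minimum, by 3.5 kcal/mol.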